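The ring to look at holds the four reacting atoms at the saddle point of `C[N:9]1C[CH:3](C)[O:6][CH:8]1C>>C[CH:8]=[O:6].C[N:9]1C[CH:3]1C`: C3, O6, C8 and N9. What can be read off before any energy is asked for? The reactant `C[CH:3]1C[N:9](C)[CH:8](C)[O:6]1` is a five-membered ring with one nitrogen and one oxygen, and a methyl group stands on each of C3, C8 and N9. Comparing the two sides of the arrow, C3-O6 breaks and C8-N9 breaks, while C3-N9 forms and C8-O6 rises to a double bond. The five-membered ring comes apart into `CC=O` and the three-membered ring of `CC1CN1C`.

A sceptic wants the origin of the structures next. The saddle point and the minima on both sides were optimised at B3LYP-D3(BJ)/def2-SVP; each other level named below is a single point on those geometries. Two questions are open. How high is this saddle point, and how much does the figure depend on the level that reports it? Unless something else is named, an energy here is an electronic energy at B3LYP-D3(BJ)/def2-SVP in the gas phase, and a barrier is counted from the minimum at the reactant end of the path.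

The calculation places the saddle point at a 73.3 kcal/mol barrier in electronic energy above the minimum at the reactant end of the path at B3LYP-D3(BJ)/def2-SVP in the gas phase. What about the far end of the path? For that, the step carries a 27.6 kcal/mol reaction energy in electronic energy between the minima at the two ends of the path at B3LYP-D3(BJ)/def2-SVP in the gas phase.

Does a second level return the same figures? On those geometries, the first set of single points yields a 73.5 kcal/mol barrier in electronic energy above the minimum at the reactant end of the path at B3LYP/def2-SVP//B3LYP-D3(BJ)/def2-SVP in the gas phase. Beside it stands a 26.0 kcal/mol reaction energy in electronic energy between the minima at the two ends of the path at B3LYP/def2-SVP//B3LYP-D3(BJ)/def2-SVP in the gas phase. How large is the shift? Set against B3LYP-D3(BJ)/def2-SVP, B3LYP/def2-SVP//B3LYP-D3(BJ)/def2-SVP moves the barrier, counted from the minimum at the reactant end of the path, by 0.3 kcal/mol, which counts as about the same, both in electronic energy in the gas phase.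

What does the next set of single points return? On the same geometries, the saddle point comes out with an 81.8 kcal/mol barrier in electronic energy above the minimum at the reactant end of the path at M06-2X/def2-TZVP//B3LYP-D3(BJ)/def2-SVP in the gas phase. The two ends of the path are then separated by a 28.2 kcal/mol reaction energy in electronic energy between the minima at the two ends of the path at M06-2X/def2-TZVP//B3LYP-D3(BJ)/def2-SVP in the gas phase. And the shift? Set against B3LYP-D3(BJ)/def2-SVP, M06-2X/def2-TZVP//B3LYP-D3(BJ)/def2-SVP raises the barrier, counted from the minimum at the reactant end of the path, by 8.5 kcal/mol, both in electronic energy in the gas phase.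

One set of single points remains to be checked. On those geometries, it gives a 79.9 kcal/mol barrier in electronic energy above the minimum at the reactant end of the path at ωB97M-V/def2-TZVP//B3LYP-D3(BJ)/def2-SVP in the gas phase. For the ends of the path, the same set gives a 29.6 kcal/mol reaction energy in electronic energy between the minima at the two ends of the path at ωB97M-V/def2-TZVP//B3LYP-D3(BJ)/def2-SVP in the gas phase. What shift does that make? Set against B3LYP-D3(BJ)/def2-SVP, ωB97M-V/def2-TZVP//B3LYP-D3(BJ)/def2-SVP raises the barrier, counted from the minimum at the reactant end of the path, by 6.7 kcal/mol, both in electronic energy in the gas phase.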